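What is on the page? `COC(=O)[c:5]1o[cH:1][cH:8][cH:2]1.Clc1ccccc1[CH:9]=[O:6]>>COC(=O)[C@:5]12O[C@H:1]([CH:8]=[CH:2]1)[O:6][C@H:9]2c1ccccc1Cl`. I read the groups. C5 carries the ester group and is bonded to the ring oxygen. C1 carries a hydrogen and is bonded to that same oxygen. C2 stands next to C5, and C8 stands next to C1. In the other molecule, C9 is the aldehyde carbon. It carries a hydrogen and the chlorophenyl ring, and O6 is double-bonded to it.

Now the bonds. C5-C9 forms. C1-O6 forms. C9-O6 drops to a single bond. In the ring, C5-C2 drops to a single bond and C8-C1 drops to a single bond, while C2-C8 rises to a double bond. The ring oxygen stays on C5 and C1, so it ends up as a bridge.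

The step drawn here, read from left to right, is a hetero-Diels-Alder reaction of a diene with a heterodienophile.

At the saddle point the reacting atoms form a ring of six atoms, and the shape is exo. The saddle point and the minima on both sides were optimised at B3LYP-D3(BJ)/def2-SVP. Every other level here is a single point on those structures.

So I have three questions. How high is the barrier at the geometry's own level? What does each other level give? How far does each barrier lie from the first one?

Unless something else is named, barriers are counted from the separated molecules and given in electronic energy, in the gas phase, at B3LYP-D3(BJ)/def2-SVP.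

I begin at the geometry's own level, where the calculation gives a 23.0 kcal/mol barrier above the separated molecules, in electronic energy at B3LYP-D3(BJ)/def2-SVP in the gas phase. For the whole step I note a reaction energy that comes to 10.2 kcal/mol between the separate, relaxed molecules of the two sides, in electronic energy at B3LYP-D3(BJ)/def2-SVP in the gas phase.

Next I swap the basis set alone. This single point has a 22.8 kcal/mol barrier above the separated molecules, in electronic energy at B3LYP-D3(BJ)/6-31G(d)//B3LYP-D3(BJ)/def2-SVP in the gas phase. For the whole step it has a reaction energy that comes to 9.7 kcal/mol between the separate, relaxed molecules of the two sides, in electronic energy at B3LYP-D3(BJ)/6-31G(d)//B3LYP-D3(BJ)/def2-SVP in the gas phase. What is the shift?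

Set against B3LYP-D3(BJ)/def2-SVP, B3LYP-D3(BJ)/6-31G(d)//B3LYP-D3(BJ)/def2-SVP moves the barrier, counted from the separated molecules, by 0.2 kcal/mol: the two values count as about the same; both barriers are in electronic energy in the gas phase.

Now I swap functional and basis set both. The calculation arrives at a 23.0 kcal/mol barrier above the separated molecules, in electronic energy at PBE0-D3(BJ)/def2-TZVP//B3LYP-D3(BJ)/def2-SVP in the gas phase. Across the step I write down a reaction energy that comes to 6.8 kcal/mol between the separate, relaxed molecules of the two sides, in electronic energy at PBE0-D3(BJ)/def2-TZVP//B3LYP-D3(BJ)/def2-SVP in the gas phase. And the shift here?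

Set against B3LYP-D3(BJ)/def2-SVP, PBE0-D3(BJ)/def2-TZVP//B3LYP-D3(BJ)/def2-SVP moves the barrier, counted from the separated molecules, by 0.0 kcal/mol: the two values count as about the same; both barriers are in electronic energy in the gas phase.

One level remains, again with its own functional and basis set. On these structures it yields a 22.9 kcal/mol barrier above the separated molecules, in electronic energy at M06-2X/6-311+G(d,p)//B3LYP-D3(BJ)/def2-SVP in the gas phase. The step as a whole comes with a reaction energy that comes to 5.4 kcal/mol between the separate, relaxed molecules of the two sides, in electronic energy at M06-2X/6-311+G(d,p)//B3LYP-D3(BJ)/def2-SVP in the gas phase. I check the last shift.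

Set against B3LYP-D3(BJ)/def2-SVP, M06-2X/6-311+G(d,p)//B3LYP-D3(BJ)/def2-SVP moves the barrier, counted from the separated molecules, by 0.1 kcal/mol: the two values count as about the same; both barriers are in electronic energy in the gas phase.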